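Begin with what stays the same on both sides of the step: every bond, every ring and every substituent, with start and end drawn alike. The step, each time, is a biaryl-type turn through the plane. Three molecules will carry you through it, and in each one a single bond between aromatic rings is the moving part. OrbMol v2 (a neural network potential) gave both geometries and energies. Take `c1(ncc[nH]1)[C@@H]1CC[c:2]2c1cc[cH:6][c:3]2-[c:4]1[cH:8][nH]n[c:1]1[CH3:5]`, compound P, first. Its moving part, C4-C3, joins a pyrazole ring to the benzene ring of an indane, and the saturated ring of that indane holds an imidazole. What stands beside that bond? Of the four atoms beside the axis of compound P, C2 belongs to a fused ring, C6 bears a hydrogen, C1 bears a methyl group and C8 bears a hydrogen. And what meets what as the rings pass through the plane? At the top of the barrier C1 of compound P faces C6 and C8 faces C2. How far do the rings turn? The angle between the two ring planes of compound P goes from about 40° in the starting form to 8° at the top of the barrier and to about 50° in the final form. Now follow the hydrogens. At the top of the barrier, where C1 of compound P meets C6, H5···H6 is down to 2.11 Å.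

Turn next to `c1ccccc1-n1n[cH:13][c:9]([c:11]1[CH3:10])-[c:14]1[cH:15]cnc2cccc[c:16]21`, compound Q. Here C9-C14 joins a pyrazole ring to a quinoline, and C14 stands on the nitrogen-bearing ring of that quinoline. The pyrazole also carries a phenyl group on a ring nitrogen. Read the neighbours the same way each time, one ring and then the other. Around C9-C14 of compound Q, C16 belongs to a fused ring, C15 bears a hydrogen, C11 bears a methyl group and C13 bears a hydrogen. Going through the plane brings C11 of compound Q past C15 and C13 past C16. In the starting form the twist of one ring against the other of compound Q is about 50°, at the top of the barrier 2°, in the final form about 55°. Where C11 of compound Q passes C15, the nearest approach is H10···H15 at 2.02 Å.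

Last comes `c1(c2[c:21](ncc1C(N)=O)[c:20]([cH:18]cc2F)-[c:19]1[c:24](cc2c([cH:23]1)[nH]c(=O)[nH]2)[CH3:17])N`, compound R. Its bond C19-C20 joins a benzimidazolone to the carbocyclic ring of a quinoline. That quinoline also carries a fluorine on the ring holding C20, and an amino group and a carboxamide group on its nitrogen-bearing ring. Next to the axis of compound R, C24 bears a methyl group, C23 bears a hydrogen, C21 belongs to a fused ring and C18 bears a hydrogen. Which atoms pair up? In the flat form of compound R C24 lines up with C18, and C23 with C21. The twist of one ring against the other of compound R goes from about 70° in the starting form to 0° at the top of the barrier and to about 70° in the final form. Where C24 of compound R passes C18, the nearest approach is H17···H18 at 1.87 Å. The potential was fitted to ωB97M-V with def2-TZVPD. You now hold all three drawings. How do the three barriers rank? Rank them yourself first, from the drawings alone. The measure is gas-phase electronic energy, from the first minimum. You reach a saddle point 3.0 kcal/mol above the start for compound P. Then you meet a barrier of 8.7 kcal/mol for compound Q and a 16.4 kcal/mol barrier for compound R. One starting conformer of each molecule was followed. Now compare the two ends of each step. End minus start of compound P is 0.8 kcal/mol, too little to call one the lower. Each molecule has one located transition state here, and others may exist. The end of compound Q lies 1.1 kcal/mol above the start. From the lowest barrier to the highest the order is compound P, compound Q, compound R. The end of compound R lies at 0.0 kcal/mol against the start, which counts as level. These are different molecules, so a gap in barrier need not come from the axis alone.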